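How high is the barrier when one aromatic ring swings past another? I want a number for a pair of cases, and I want to start from the pictures. The origin of both energies and geometries is OrbMol v2, which is a neural network potential. Now the drawings.

First picture: `c1c(NCc2c(OC)cccc2F)n2[c:4]([c:5]([cH:7]1)-[c:6]1[cH:8]cc(C)n[c:3]1[CH3:1])nnc2`, compound P. The bond to watch is C6-C5. C6 sits in a pyridine ring with a methyl group on the carbon opposite C6. C5 sits in a fused system, a pyridine-type ring sharing an edge with a triazole. On the carbon opposite C5, an amino linker runs through a methylene to a benzene ring with methoxy and fluoro groups.

Second picture: `N1(CCN(CC1)C)c1c(cc2c(c(C(=O)O)[cH:13][n:9]([c:10]2[cH:15]1)-[c:16]1[cH:11]c(c[n:14]1C)[N+]([O-])=O)=O)F`, compound Q. Here N9 is the ring nitrogen of a quinolone core that carries a ketone, a carboxylic acid, a fluorine and a methylpiperazine. C16 belongs to a pyrrole ring with a nitro group.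

Each shows the passage of two joined aromatic rings through one plane. What they share at the moving part: a fused ring system on one side of the axis and a single ring on the other. What differs: C6-C5 joins carbon to carbon while N9-C16 joins nitrogen to carbon, and the single ring is a pyridine in compound P but a pyrrole in compound Q.

Start with the first axis. Around C6-C5 of compound P, C8 bears a hydrogen, C3 bears a methyl group, C7 bears a hydrogen and C4 belongs to a fused ring. Going through the plane brings C3 of compound P past C7 and C8 past C4. In the starting form the twist of one ring against the other of compound P is about 50°, at the top of the barrier 0°, in the final form about 50°. At the top of the barrier, where C3 of compound P meets C7, H1···H7 is down to 1.96 Å.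

Same routine for the second axis. Next to the axis of compound Q, C13 bears a hydrogen, C10 belongs to a fused ring, C11 bears a hydrogen and N14 bears a methyl group. At the top of the barrier C10 of compound Q faces C11 and C13 faces N14. The twist about N9-C16 of compound Q goes from about 85° in the starting form to 6° at the top of the barrier and to about 85° in the final form. Where C10 of compound Q passes C11, the nearest approach is H15···H11 at 1.90 Å.

Now for the energies. Barriers start from the starting form, in gas-phase electronic energy. The computation yields a 5.6 kcal/mol barrier for compound P and a climb of 17.9 kcal/mol to the saddle point for compound Q. A single starting conformer stands behind each barrier. Then the two ends of each turn. End minus start of compound P is 0.1 kcal/mol, too little to call one the lower. End minus start of compound Q is 0.3 kcal/mol, too little to call one the lower.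

Now the pair side by side. Compound Q has the higher barrier, 12.3 kcal/mol above that of compound P. Keep the ring types and substituents from the drawings in view here. These are different molecules, so a gap in barrier need not come from the axis alone. A note to myself about the paths. Each molecule has one computed transition state here, and others may exist. And a last note about where the numbers come from. The potential imitates ωB97M-V with def2-TZVPD.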